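`[N-:1]=[N+:8]=[O:5].CCO[CH:2]=[C:6](C)C`

The ring in which the bonds change holds five atoms, C2, C6, N1, N8 and O5, and the reaction as drawn is `[N-:1]=[N+:8]=[O:5].CCO[CH:2]=[C:6](C)C>>CCO[C@H:2]1[O:5][N:8]=[N:1][C:6]1(C)C`.

The step drawn here, read from left to right, is a 1,3-dipolar cycloaddition of nitrous oxide to an alkene.

Two molecules stand on the left. The first, `[N-:1]=[N+:8]=[O:5]`, is a chain of three atoms with N1 and O5 as its ends and N8 as its centre; N1 bears a formal negative charge and N8 a formal positive one. The second, `CCO[CH:2]=[C:6](C)C`, is an enol ether, and its C2-C6 double bond is the part that reacts. The ethoxy group and one hydrogen sit on C2, and two methyl groups sit on C6.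

One molecule stands on the right, `CCO[C@H:2]1[O:5][N:8]=[N:1][C:6]1(C)C`, a five-membered ring. Two bonds form. O5-C2 is a new bond at one end of the chain, and N1-C6 is a new bond at the other. O5-N8 drops to a single bond, and C2-C6 drops to a single bond. The product carries neither of the formal charges. The ring oxygen O5 and the ethoxy oxygen now share C2, which is a stereocentre, drawn as one mirror form. C6 is a ring carbon with no hydrogen, and its two methyl groups stand beside the new bond to N1.

A single level serves throughout, B3LYP-D3(BJ)/def2-SVP in the gas phase, for geometries and harmonic frequencies too; each reaction energy is the difference between the separate, relaxed molecules of the two sides: what the product side has, less what the reactant side has; the class is one in which two molecules become one; free energies are for ideal gases at 298.15 K, each species at 1 atm.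

A correction of +15.2 kcal/mol leads from this step's reaction energy of -12.9 kcal/mol in electronic energy to 2.3 kcal/mol in free energy.

By itself the entropy term is +13.4 kcal/mol: of two molecules' translation and rotation only one molecule's is left in the product; the remaining +1.8 kcal/mol of the correction comes from zero-point energy and thermal enthalpy.

Taking every class together, over 22,021 computed steps in which two molecules become one, none larger than 28 non-hydrogen atoms, around a median of +18.1 kcal/mol, four in five of the corrections lie from +16.1 kcal/mol to +19.7 kcal/mol; so a step of no known class is estimated by its electronic reaction energy plus 18.1 kcal/mol, with 2.0 kcal/mol as the margin. The margin is too narrow for some kinds of joining, though, whose correction is only about 15 kcal/mol.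

+14.3 kcal/mol is the median correction of 152 counted steps of this one class; four in five of them lie from +13.6 kcal/mol to +15.3 kcal/mol; this step lies inside that range.

To estimate the reaction energy in free energy of a further step of this class, add 14.3 kcal/mol to its electronic reaction energy and allow 1.0 kcal/mol, that range's farthest reach from its median; the two margins come from how far the corrections scatter; the error of the level itself is in neither.

For this step the coarser estimate is 5.2 kcal/mol, the computed value 2.3 kcal/mol: 2.9 kcal/mol away, outside the coarser rule's margin of 2.0 kcal/mol.

With the class's median instead, -12.9 kcal/mol plus 14.3 kcal/mol makes 1.4 kcal/mol, 0.9 kcal/mol away from the computed 2.3 kcal/mol, inside the class's margin of 1.0 kcal/mol; on this step the class's rule is the closer of the two. On the same geometries ωB97M-V/def2-TZVP gives this step an electronic reaction energy of -18.4 kcal/mol. In free energy that makes -3.2 kcal/mol, so the sign there depends on the level.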